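`c1coc([C:3](=[O:6])[SiH3:5])n1>>c1coc([C:3][O:6][SiH3:5])n1`

`N#Cc1ccc([C:3](=[O:6])[SiH3:5])cc1>>N#Cc1ccc([C:3][O:6][SiH3:5])cc1`

Each of the two reactions drawn here, read from left to right, is a 1,2-shift of silicon from carbon to oxygen in an acylsilane.

What stays the same in both reactions is the working end of the molecule: a carbonyl carbon, C3, double-bonded to the oxygen O6 and carrying a silyl group, which is the silicon Si5 with its three hydrogens. The remaining bond at C3 goes to a ring. In the oxazol-2-yl member and the 4-cyanophenyl member alike, the Si5-O6 bond forms, the Si5-C3 bond breaks, and C3-O6 drops to a single bond. The one group changed is that ring group, and it sits directly on C3, the atom that loses silicon. In the oxazol-2-yl member it is a five-membered ring holding one oxygen and one nitrogen, attached through the ring carbon between those two atoms. In the 4-cyanophenyl member it is a six-membered benzene ring, with a cyano group on the ring carbon opposite the point of attachment to C3. No ring bond is drawn as changing. Each product is a silyloxy carbene: C3 is left with two bonds, one to its ring and one to O6, and O6 now links C3 to Si5.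

No structure is optimised anew for the other kind of energy: geometries and harmonic frequencies are those of B3LYP-D3(BJ)/def2-SVP; all barriers here come from one level, B3LYP-D3(BJ)/def2-SVP, in the gas phase; no lower barrier is named where the two lie within 1.0 kcal/mol; either member's barrier starts from the reactant at its lowest located minimum; the zero-point-corrected energy is the electronic energy plus the zero-point energy of the harmonic vibrations.

The barriers in electronic energy are 39.4 kcal/mol for the oxazol-2-yl member and 35.8 kcal/mol for the 4-cyanophenyl member: the 4-cyanophenyl member has the lower barrier, by 3.6 kcal/mol.

In the zero-point-corrected energy the calculation gives 38.8 kcal/mol for the oxazol-2-yl member and 35.4 kcal/mol for the 4-cyanophenyl member; the gap is 3.4 kcal/mol, and the lower barrier is the 4-cyanophenyl member's.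

The barriers move by -0.6 kcal/mol for the oxazol-2-yl member and by -0.4 kcal/mol for the 4-cyanophenyl member between electronic energy and the zero-point-corrected energy: the gap (the 4-cyanophenyl member's barrier less the oxazol-2-yl member's) goes from -3.6 kcal/mol to -3.4 kcal/mol and so moves by 0.2 kcal/mol.

Across 98 counted pairs of 80 reactions in this class, a gap moves by 0.1 kcal/mol in the median where a barrier moves by 1.0 kcal/mol (sizes alone), and by 0.2 kcal/mol or less in eight pairs of ten; where the gap is called in electronic energy, in 60 pairs, the order holds in the zero-point-corrected energy in 59, turns in none and is too close to call in 1; this pair is one of those counted.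

If a further pair of this class is in question, the gap in the zero-point-corrected energy is usually found within 0.2 kcal/mol of the gap in electronic energy; the barriers themselves move at least twice as far: 1.0 kcal/mol in the median against 0.1 kcal/mol; how true the harmonic treatment is lies outside these numbers.

Worked on this pair: a move of 0.2 kcal/mol, within the allowance of 0.2 kcal/mol; the 4-cyanophenyl member has the lower barrier in electronic energy and in the zero-point-corrected energy alike: the order holds.

How often such an estimate holds was counted on some computed cases of the class; for further cases it may hold less often.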